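Start at the reactant end of the path, where every bond is still as it is drawn in the two starting molecules. The whole change, as drawn, is `C[CH:6]=[N+:1]=[N-:4].C[C:3](C)=[CH2:7]>>C[C@H:6]1[N:1]=[N:4][C:3](C)(C)[CH2:7]1`.

As drawn, from left to right, this step is a 1,3-dipolar cycloaddition of a diazo compound to an alkene.

Take the diazo compound on the left, diazoethane. Its carbon, C6, carries one methyl group and one hydrogen, and a double bond joins it to N1, the inner nitrogen, which has the formal plus charge. N4, the outer nitrogen, has the formal minus charge and carries no other group. The alkene is isobutene, and its two ends differ. C3 carries two methyl groups and no hydrogen, while C7 is a methylene end with two hydrogens. Counting groups at the four atoms that take on new bonds gives one methyl group on C6, two on C3, none on C7 and none on N4.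

Now read across the arrow. Two new bonds are needed, and the drawing says where they go. C6-C7 forms, joining the diazo carbon to the methylene end of the alkene. N4-C3 forms, joining the outer nitrogen to the carbon with the two methyl groups. C7-C3 drops to a single bond, and C6-N1 drops to a single bond. The link N1-N4 is drawn double on both sides of the arrow. Every atom of both starting molecules ends up in the product.

That product is `C[C@@H:6]1[CH2:7][C:3](C)(C)[N:4]=[N:1]1`, a five-membered ring made of C6, N1, N4, C3 and C7. The two nitrogens stand next to each other in the ring with a double bond between them. C3 holds its two methyl groups beside N4, and C7 is now a ring methylene between C3 and C6. C6 keeps its methyl group and its hydrogen, and with N1 and C7 as its other neighbours it has become a stereocentre, drawn as one of its two mirror forms.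

Between these two ends lies the saddle point, where the reacting atoms C6, N1, N4, C3 and C7 form a ring of five atoms. How far along the path from the starting molecules does it lie?

At B3LYP-D3(BJ)/def2-SVP in the gas phase: electronic energies, counted from the complex of the two partners; a bond's progress is the share made of its change in Wiberg bond order between the path's two ends. 16.8 kcal/mol is the barrier, -31.4 kcal/mol the reaction energy. The saddle point in numbers: C6-C7 2.25 Å (bond order 0.34) and N4-C3 2.32 Å (bond order 0.26). 31%: so far, on the mean, the two forming bonds have come at the saddle point; over 657 steps of the class, computed alike, the median is 34%, and the middle eight tenths run from 27% to 39%: this step lies inside that span. Cut in two at their median reaction energy, -23.3 kcal/mol, these steps part so: the more downhill half has its saddle points at a median of 32%, the other half at 37%: in this class the bonds have come less far at the saddle points of the more downhill steps; this step is of the more downhill half. Three classes computed alike, in the order of their median reaction energies, each with that median and with the median of how far the bonds have come at its saddle points: a 1,3-dipolar cycloaddition of a nitrile sulfide to an alkene, 410 steps: -33.6 kcal/mol, 27%; this step's class, 657 steps: -23.3 kcal/mol, 34%; a 1,3-dipolar cycloaddition of nitrous oxide to an alkene, 71 steps: +0.9 kcal/mol, 42%. Eight of ten or more of the steps of this step's class keep within 7 points of its median; allow for as much on a next step of the class; less far the more downhill that next step is. For steps of this kind the more reliable ωB97M-V/def2-TZVP puts the reaction energy about 8 kcal/mol lower than B3LYP-D3(BJ)/def2-SVP does, which would make it about -39 kcal/mol for this step. At ωB97M-V/def2-TZVP the median reaction energy for this step's class would be about -31 kcal/mol in place of -23.3 kcal/mol. At ωB97M-V/def2-TZVP the median reaction energy for the 1,3-dipolar cycloaddition of a nitrile sulfide to an alkene would be about -44 kcal/mol in place of -33.6 kcal/mol. At ωB97M-V/def2-TZVP the median reaction energy for the 1,3-dipolar cycloaddition of nitrous oxide to an alkene would be about -5 kcal/mol in place of +0.9 kcal/mol, so over half of the steps counted for it are downhill, not uphill.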